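Look first at what sits around the reacting atoms in `c1cncc(/[CH:8]=[CH:1]\[CH2:6][O:5][CH:7]=[CH2:3])c1`. C8 carries the pyridyl ring and is doubly bonded to C1. C1 is joined to the methylene carbon C6, and C6 hangs on the ether oxygen O5. On the other side of O5 you find the vinyl group, C7 and its methylene end C3. What has to happen to reach `c1cncc([C@H:8]([CH2:3][CH:7]=[O:5])[CH:1]=[CH2:6])c1`? C3-C8 forms and O5-C6 breaks. C7-O5 rises to a double bond, and so does C6-C1. C3-C7 drops to a single bond, and C1-C8 drops to a single bond as well. At the saddle point the reacting atoms form a ring of six atoms, a chair.

How high would you put the climb with only the drawing before you? The forecaster reasoned that the pyridyl ring on C8 would steady the character developing there as the carbon-oxygen bond loosens. It thought that the cis double bond would push the ring into a pseudo-axial place and take back part of that help. The pyridine nitrogen was expected to change nothing of note. The barrier should then lie a little under that of the unsubstituted parent ether. For the reaction energy, the forecaster argued that gaining a carbonyl group would pay well, and it reasoned that giving up the conjugation of the double bond with the ring would temper the gain.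

Before any energy, fix the convention: the level is ωB97M-V/def2-TZVP//B3LYP-D3(BJ)/def2-SVP in the gas phase and the energies are given in electronic energy, unless something else is named; a barrier is counted from the reactant at its lowest located minimum. For this saddle point the calculation gives a 36.1 kcal/mol barrier in electronic energy above the reactant at its lowest located minimum at ωB97M-V/def2-TZVP//B3LYP-D3(BJ)/def2-SVP in the gas phase. On the height of the climb, the blind forecast of 27.0 kcal/mol for the barrier in electronic energy above the reactant at its lowest located minimum at ωB97M-V/def2-TZVP//B3LYP-D3(BJ)/def2-SVP in the gas phase lies 9.1 kcal/mol under the calculated value. The blind forecast of -16.0 kcal/mol for the reaction energy in electronic energy between the separate, relaxed molecules of the two sides at ωB97M-V/def2-TZVP//B3LYP-D3(BJ)/def2-SVP in the gas phase lies 1.5 kcal/mol under the calculated value and counts as a hit.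

Now change the kind of energy. With the vibrations' ground level included, going from electronic energy to electronic energy with zero-point energy at B3LYP-D3(BJ)/def2-SVP in the gas phase lowers the barrier, counted from the reactant at its lowest located minimum, by 1.9 kcal/mol. Next, going from electronic energy to enthalpy at B3LYP-D3(BJ)/def2-SVP in the gas phase lowers the barrier, counted from the reactant at its lowest located minimum, by 2.1 kcal/mol. The harmonic treatment then leads to a 35.1 kcal/mol barrier in free energy (harmonic, 1 atm) above the reactant at its lowest located minimum at ωB97M-V/def2-TZVP//B3LYP-D3(BJ)/def2-SVP in the gas phase. What is the treatment of low modes after Grimme? Each vibration's entropy is placed between that of a harmonic oscillator and that of a free rotor, closer to the rotor the softer the vibration, while zero-point energy and enthalpy stay harmonic. Treated this way, the step has a 34.9 kcal/mol barrier in free energy (low modes after Grimme, 1 atm) above the reactant at its lowest located minimum at ωB97M-V/def2-TZVP//B3LYP-D3(BJ)/def2-SVP in the gas phase. And at the other standard state? There you find a 35.1 kcal/mol barrier in free energy (harmonic, 1 M) above the reactant at its lowest located minimum at ωB97M-V/def2-TZVP//B3LYP-D3(BJ)/def2-SVP in the gas phase.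

Last, from where do you count? Starting from the other minimum, the same saddle point shows a 34.0 kcal/mol barrier in electronic energy above the minimum at the reactant end of the path at ωB97M-V/def2-TZVP//B3LYP-D3(BJ)/def2-SVP in the gas phase.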